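Which groups sit on the reacting atoms of `[CH:3]#[N+:1][NH-:6].CC(C)(C)OC(=O)[C:7](C)=[CH2:8]>>CC(C)(C)OC(=O)[C@@:7]1(C)[NH:6][N:1]=[CH:3][CH2:8]1`? C7 carries a methyl group and the tert-butyl ester group, and C8 beside it is a bare methylene end. C3 and N6, the two ends of the other molecule, each carry a single hydrogen, with N1 between them. Two bonds form, C3-C8 and N6-C7, while C8-C7 drops to a single bond and C3-N1 drops from a triple to a double bond. The product is a ring of five atoms, with C7 still bearing its methyl and ester groups.

As drawn, from left to right, this step is a 1,3-dipolar cycloaddition of a nitrile imine to an alkene.

How high should the barrier be? The forecaster reasoned that the parent nitrile imine would be very reactive and that the ester group would activate the alkene. It judged that only a slight distortion would be needed to reach the transition state. The barrier should be low, and the forecaster thought the methyl group on C7 would add some cost.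

How much energy should the step release? The forecaster reasoned that two new sigma bonds would replace two pi bonds, so the release should be large. It expected the quaternary center and the loss of ester conjugation to trim that release somewhat.

Unless the sentence names something else, read every energy as electronic energy at ωB97M-V/def2-TZVP on geometries from B3LYP-D3(BJ)/def2-SVP in the gas phase and every barrier as measured from the separated molecules.

What stands at the saddle point? The calculation arrives at a barrier that comes to 3.9 kcal/mol above the separated molecules, in electronic energy at ωB97M-V/def2-TZVP//B3LYP-D3(BJ)/def2-SVP in the gas phase. The blind forecast of 9.0 kcal/mol for the barrier in electronic energy above the separated molecules at ωB97M-V/def2-TZVP//B3LYP-D3(BJ)/def2-SVP in the gas phase lies 5.1 kcal/mol over the calculated value.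

What happens as the bare electronic energy is dressed up step by step? The zero-point term enters first, and the step then shows a barrier that comes to 5.2 kcal/mol above the separated molecules, in electronic energy with zero-point energy at ωB97M-V/def2-TZVP//B3LYP-D3(BJ)/def2-SVP in the gas phase. Enthalpy comes next, with a barrier that comes to 4.6 kcal/mol above the separated molecules, in enthalpy at ωB97M-V/def2-TZVP//B3LYP-D3(BJ)/def2-SVP in the gas phase.

The free energy of activation is the difference in Gibbs free energy between the saddle point and the separated molecules, the quantity that enters the rate of a step at a given temperature and standard state. The harmonic treatment yields a barrier that comes to 16.9 kcal/mol above the separated molecules, in free energy (harmonic, 1 atm) at ωB97M-V/def2-TZVP//B3LYP-D3(BJ)/def2-SVP in the gas phase. Giving the low modes their own treatment yields a barrier that comes to 17.3 kcal/mol above the separated molecules, in free energy (low modes after Grimme, 1 atm) at ωB97M-V/def2-TZVP//B3LYP-D3(BJ)/def2-SVP in the gas phase.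

Does the standard state matter as well? The harmonic treatment now brings a barrier that comes to 15.1 kcal/mol above the separated molecules, in free energy (harmonic, 1 M) at ωB97M-V/def2-TZVP//B3LYP-D3(BJ)/def2-SVP in the gas phase. With the low modes treated apart, the same standard state brings a barrier that comes to 15.4 kcal/mol above the separated molecules, in free energy (low modes after Grimme, 1 M) at ωB97M-V/def2-TZVP//B3LYP-D3(BJ)/def2-SVP in the gas phase.

Where does the step lead? The path ends with a reaction energy that comes to -62.5 kcal/mol between the minima at the two ends of the path, in electronic energy at ωB97M-V/def2-TZVP//B3LYP-D3(BJ)/def2-SVP in the gas phase. The geometry method gives a reaction energy that comes to -54.5 kcal/mol between the minima at the two ends of the path, in electronic energy at B3LYP-D3(BJ)/def2-SVP in the gas phase. The separated species show a reaction energy that comes to -68.7 kcal/mol between the separate, relaxed molecules of the two sides, in electronic energy at ωB97M-V/def2-TZVP//B3LYP-D3(BJ)/def2-SVP in the gas phase. On the reaction energy, the blind forecast of -57.0 kcal/mol for the reaction energy in electronic energy between the separate, relaxed molecules of the two sides at ωB97M-V/def2-TZVP//B3LYP-D3(BJ)/def2-SVP in the gas phase lies 11.7 kcal/mol over the calculated value.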